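What has to be known before any number? The structures, to begin with: `c1cccc2c1c(C(=O)O[C@@H](CC)C[C@H]1CCC[N:5]1C)c[nH]2.[CH3:2][Br:4]>>[C@@H]1(C[C@H](CC)OC(c2c3c(cccc3)[nH]c2)=O)[N+:5](CCC1)(C)[CH3:2].[Br-:4]`.

The forecaster thought that the ring nitrogen N5 would attack the methyl carbon C2 and expel bromide in a single direct backside displacement. What would that cost? The forecaster reasoned that two neutral partners would become an ion pair, and that only the attraction between the ammonium centre and the departing bromide would offset the cost of separating the charges. What would ease it? Bromide should be a good leaving group, and a trialkyl nitrogen should be a strong nucleophile. The forecaster judged that both would pull the barrier down. The ring was thought to tie back two of the nitrogen substituents and leave the lone pair exposed. The branched side chain on the neighbouring ring carbon should exact only a small penalty, and the methyl carbon should present no obstacle. The forecaster pictured the carbon-bromine bond considerably stretched at the transition state, with the new nitrogen-carbon bond substantially formed.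

What do the drawn structures fix for certain? In the substrate the amine nitrogen belongs to a five-membered ring. N5-C2 forms, C2-Br4 breaks, and the product carries a positive charge on N5 beside a bromide ion. What remains open is how high the barrier stands and how long those two bonds are at the transition state.

As drawn, the step is a substitution of halide by a tertiary amine. The energies and geometries were produced by OrbMol v2, which is a neural network potential. The measure is gas-phase electronic energy, from the partners' complex, if nothing else is said.

How high does the barrier lie, then? The computation finds a barrier of 19.7 kcal/mol. The blind guess of 20.0 kcal/mol for the barrier lay 0.3 kcal/mol too high. The path was followed from a single initial conformer.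

What must be settled before the lengths can be read? Two terms need defining: the charges and the Wiberg bond orders are from GFN2-xTB. Which way does charge move between the partners? The substrate has given up charge at the saddle point, and the bromomethane has taken up charge at the transition state. How much of each bond exists at the saddle point? That structure has N5-C2 with a bond order of 0.32 at the transition state and C2-Br4 with a bond order of 0.63.

Now the distances, with the bond that breaks. The reactant has a C2-Br4 length of 1.94 Å at the path's reactant end, and the saddle point has C2-Br4 of length 2.39 Å at the saddle. The guess of 2.47 Å for C2-Br4 was 0.08 Å too long.

Then the bond that forms. The product has N5-C2 measuring 1.49 Å at the product end, and the saddle point has N5-C2 at 2.04 Å at the saddle point. The forecast of 2.06 Å for N5-C2 was 0.02 Å too long. The potential was built to copy ωB97M-V/def2-TZVPD.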